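What stands on the reacting atoms? The reaction as drawn is `Clc1ccc([C:7]#[N+:6][S-:5])cc1.c1coc([C:1]#[CH:4])n1>>Clc1ccc(-[c:7]2[n:6][s:5][cH:4][c:1]2-c2ncco2)cc1`. In the nitrile sulfide `Clc1ccc([C:7]#[N+:6][S-:5])cc1`, C7 carries a phenyl ring with a chlorine atom at the para position, and a triple bond joins C7 to N6. N6 bears a formal positive charge and is joined to S5, which bears a formal negative charge and carries no further group. In the alkyne `c1coc([C:1]#[CH:4])n1`, C1 carries an oxazole ring, attached through the ring carbon that stands between the ring oxygen and the ring nitrogen. C4, the other alkyne carbon, carries one hydrogen. Each of C7 and C1 thus has a ring carbon as its outer neighbour, whereas the outer neighbour of C4 is a hydrogen.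

As drawn, from left to right, this step is a 1,3-dipolar cycloaddition of a nitrile sulfide to an alkyne.

Which atoms of the two partners meet? Two bonds form: C7-C1 joins the carbon of the nitrile sulfide to the carbon of the alkyne that bears the oxazole, and S5-C4 joins the sulfur to the carbon that bears the hydrogen. Every atom of both reactants stands in the product, and no bond breaks as drawn.

What becomes of the two triple bonds? C7-N6 is drawn triple in the reactant and stands as a ring bond in the product. C1-C4 is likewise drawn triple in the reactant and stands as a ring bond in the product. The nitrogen and the sulfur stay bonded to each other.

What ring comes out of this? The product holds a new five-membered ring, an isothiazole, in which sulfur and nitrogen are neighbours. Read round by its labels, this ring runs C7, N6, S5, C4, C1 and back to C7. In `Clc1ccc(-[c:7]2[n:6][s:5][cH:4][c:1]2-c2ncco2)cc1` the chlorophenyl ring stands on C7, next to N6. The oxazole ring stands on C1, between C7 and C4, and the hydrogen stays on C4, next to S5. The product is drawn with no formal charges.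

How far have C7-C1 and S5-C4 come at the saddle point, and where does that place this step among its like?

Counted from the complex of the two partners, the energies are electronic, at B3LYP-D3(BJ)/def2-SVP in the gas phase; how far a bond has come is measured by the share made of its change in Wiberg bond order from end to end of the path. 14.7 kcal/mol is the barrier, -70.7 kcal/mol the reaction energy. The saddle point in numbers: C7-C1 2.40 Å (bond order 0.20) and S5-C4 2.51 Å (bond order 0.32).

21%: so far, on the mean, the two forming bonds have come at the saddle point; over 205 steps of the class, computed alike, the median is 18%, and the middle eight tenths run from 16% to 20%: this step lies at the upper edge of that span. Up to a reaction energy of -75.4 kcal/mol, their median, these steps make up the more downhill half, with saddle points at a median of 17%; the other half at 19%: in this class the bonds have come less far at the saddle points of the more downhill steps; this step is of the less downhill half. From class to class: of the 87 classes computed alike, the third whose median reaction energies are the most downhill (-107.9 kcal/mol to -31.5 kcal/mol) has its classes' saddle points at a median of 27%, the middle third 39%, the third at the uphill end (-9.5 kcal/mol to +39.7 kcal/mol) 51%; this step's class, at -75.4 kcal/mol, is of the first third; for related steps textbooks know this direction, the more downhill the earlier the saddle point, as the Hammond postulate. B3LYP-D3(BJ)/def2-SVP puts this step's reaction energy too high: on the same geometries ωB97M-V/def2-TZVP gives -80.6 kcal/mol. At ωB97M-V/def2-TZVP the median reaction energy for this step's class would be about -83 kcal/mol in place of -75.4 kcal/mol.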